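`C[C:8]1=[C:2](Cc2ccccc2)[C:7](=O)[C:1](=[O:9])[N:4]1C`

N4-C1 and C1-C7 are the two bonds that have to break in `C[C:8]1=[C:2](Cc2ccccc2)[C:7](=O)[C:1](=[O:9])[N:4]1C>>C/[C:8]([C:2](Cc1ccccc1)=[C:7]=O)=[N:4]\C.[C-:1]#[O+:9]`. As drawn, from left to right, this step is a loss of carbon monoxide from a pyrrole-2,3-dione to an imidoylketene.

On the left stands one molecule, `C[C:8]1=[C:2](Cc2ccccc2)[C:7](=O)[C:1](=[O:9])[N:4]1C`, built on a five-membered ring. The ring runs from N4 to C1, on to C7, C2 and C8, and back to N4. C1 carries O9 as its carbonyl oxygen, and C7 carries a carbonyl oxygen of its own, which places two carbonyl carbons side by side in the ring. N4 bears a methyl group and is singly bonded to C1 and to C8. C8 bears a methyl group and is joined to C2 by a double bond. C2 bears a benzyl group, attached through its methylene carbon.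

On the right stand two molecules. One is `C/[N:4]=[C:8](\C)[C:2](=[C:7]=O)Cc1ccccc1`, in which N4, C8, C2 and C7 form an open chain that ends in the oxygen on C7. The other is `[C-:1]#[O+:9]`, made up of C1 and O9 alone, with a formal negative charge on C1 and a formal positive charge on O9.

The drawing shows no bond between atoms that were unbonded on the left. N4-C8 rises to a double bond, and C2-C8 drops to a single bond. C7-C2 rises to a double bond, which gives C7 two double bonds, one to C2 and one to its oxygen. C1-O9 is drawn as a triple bond on the right.

Reaction energies are differences between the separate, relaxed molecules of the two sides; the energies are electronic, in the gas phase; only the level of the energy changes: the geometries are those of B3LYP-D3(BJ)/def2-SVP. For this step the calculation gives a reaction energy of 40.0 kcal/mol at B3LYP/def2-SVP and of 43.9 kcal/mol at B3LYP-D3(BJ)/def2-SVP; the shift is +3.9 kcal/mol. In this class, with 226 steps counted, the same change of level shifts the reaction energy by +3.9 kcal/mol in the median, by +3.4 kcal/mol to +4.2 kcal/mol in eight of ten; this step, one of those counted, lies inside that span. With a further step of this class in hand, the class's rule gives its reaction energy at B3LYP-D3(BJ)/def2-SVP as the one at B3LYP/def2-SVP plus 3.9 kcal/mol, with a margin of 0.5 kcal/mol, as far as that span reaches from the median; it is the shift's spread that the margin measures: how near either level comes to the true value is another matter. Worked on this step, 40.0 kcal/mol plus 3.9 kcal/mol makes 43.9 kcal/mol: the value at B3LYP-D3(BJ)/def2-SVP, to the tenth. With the geometries unchanged, a better level, ωB97M-V/def2-TZVP, gives this step a reaction energy of +34.0 kcal/mol.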